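In `CC[C@@H:5](C)[c:8]1[n:3][o:2][c:4](=O)[o:9]1>>CC[C@@H:5](C)[N:3]=[C:8]=[O:9].O=[C:4]=[O:2]`, C5-N3 forms, and C5-C8, N3-O2 and C4-O9 break. That makes four bonds to track, one forming and three breaking. The ring of `CC[C@@H:5](C)[c:8]1[n:3][o:2][c:4](=O)[o:9]1` has five atoms. Reading the product side: C4 goes off with O2 in `O=C=O`, while C8 and O9 stay with N3 in the other fragment, and C5 ends up on N3 in place of C8.

The second member is `COC[C@@H:5](C)[c:8]1[n:3][o:2][c:4](=O)[o:9]1`, with the ring untouched and a methoxymethyl group on C5 where the first has an ethyl group. The varied group is bonded directly to C5, the atom at which C5-N3 forms and C5-C8 breaks. Its own atoms appear on neither list of changing bonds.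

Open questions for myself: what does this swap do to the barrier? How far has each of the four bonds come at each transition state? Where does the step end in energy?

Barrier to begin with. What follows is electronic energy at ωB97M-V/def2-TZVP on geometries from B3LYP-D3(BJ)/def2-SVP in the gas phase wherever nothing else is named, with each barrier counted from the reactant at its lowest located minimum. For this pair, going from the ethyl member to the methoxymethyl member raises the barrier in electronic energy above the reactant at its lowest located minimum at ωB97M-V/def2-TZVP//B3LYP-D3(BJ)/def2-SVP in the gas phase by 1.9 kcal/mol, from 40.9 kcal/mol to 42.8 kcal/mol.

Now the transition states. By bond order is meant the Wiberg bond order in the IAO basis, at B3LYP-D3(BJ)/def2-SVP. I start at C5, the carbon carrying the group, and set its two bonds against the ring bonds. C5-N3 in the ethyl member: N3-O2 is further along than C5-N3 at the transition state of the ethyl member, and C4-O9 is further along than C5-N3 at the transition state of the ethyl member. Then C5-C8 in the ethyl member: N3-O2 is further along than C5-C8 at the transition state of the ethyl member, and at the transition state of the ethyl member, C4-O9 is further along than C5-C8.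

Now the methoxymethyl member, with C5-N3 again: at the transition state of the methoxymethyl member, N3-O2 is further along than C5-N3, and at the transition state of the methoxymethyl member, C4-O9 is further along than C5-N3. And C5-C8 there: N3-O2 is further along than C5-C8 at the transition state of the methoxymethyl member, and C4-O9 is further along than C5-C8 at the transition state of the methoxymethyl member.

Placing the saddle point on the path, the transition state is central in both members. Side by side, the two members are about the same in the mean share of their change in bond order that the four forming and breaking bonds have made, the share of its change in bond order that C5-N3 has made, the share of its change in bond order that C5-C8 has made, the share of its change in bond order that N3-O2 has made, the share of its change in bond order that C4-O9 has made and the synchronicity, all at the transition state.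

Where does each step end? The reaction energy in electronic energy between the separate, relaxed molecules of the two sides at ωB97M-V/def2-TZVP//B3LYP-D3(BJ)/def2-SVP in the gas phase for the ethyl member, -37.0 kcal/mol, is higher than that for the methoxymethyl member, -38.2 kcal/mol.

One more look at the barriers, from the method that made the geometries: the barrier in electronic energy above the reactant at its lowest located minimum at B3LYP-D3(BJ)/def2-SVP in the gas phase for the ethyl member, 36.8 kcal/mol, is lower than that for the methoxymethyl member, 38.2 kcal/mol.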